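`Cc1ccc([C:9](=[O:7])[CH:8]=[C:1]=[O:10])cc1.C[CH:3]=[O:2]>>Cc1ccc([C:9]2=[CH:8][C:1](=[O:10])[O:2][C@H:3](C)[O:7]2)cc1`

`C[Si](C)(C)[C:9](=[O:7])[CH:8]=[C:1]=[O:10].C[CH:3]=[O:2]>>C[Si](C)(C)[C:9]1=[CH:8][C:1](=[O:10])[O:2][C@H:3](C)[O:7]1`

Taken from left to right as drawn, the one reaction is a [4+2] cycloaddition of an alpha-oxoketene with a carbonyl compound to a 1,3-dioxin-4-one and so is the other.

The single change between the two reactions lies on C9: the 4-methylphenyl member bears a 4-methylphenyl group there, joined through a ring carbon, and the trimethylsilyl member bears a trimethylsilyl group, joined through silicon. The left-hand side of each reaction holds two separate molecules. One is the alpha-oxoketene, in which C9 is double-bonded to O7 and single-bonded to C8, C8 is double-bonded to C1, and C1 is double-bonded to O10. The other is an aldehyde, with a double bond between C3 and O2 and a methyl group on C3. The right-hand side of each reaction is one molecule with a six-membered ring. Its ring atoms are O7, C9, C8, C1, O2 and C3. Two bonds form in both members, O7-C3 and C1-O2, and these join the two molecules of the left-hand side. C3-O2, O7-C9 and C8-C1 each drop to a single bond, and C9-C8 rises to a double bond. The changed group stands directly on C9 on both sides, an atom whose bonds change: on the left-hand side C9 holds the double bond to O7, on the right-hand side the double bond to C8. O7, one end of the new bond O7-C3, is the neighbour of C9.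

The four reaction energies are electronic energies, computed at B3LYP-D3(BJ)/def2-SVP; the four numbers rest on the structures optimised in the gas phase; one definition serves both members: right-hand side less left-hand side, taken between the separate, relaxed molecules of the two sides; lower means more negative or less positive, and a lower member is named only where the two differ by more than 1.0 kcal/mol. In the gas phase the reaction energy of the 4-methylphenyl member is -34.6 kcal/mol and that of the trimethylsilyl member -37.6 kcal/mol; the two differ by 3.0 kcal/mol, with the trimethylsilyl member the lower. The 4-methylphenyl member's reaction energy in a conductor-like polarizable continuum model of acetonitrile amounts to -32.8 kcal/mol, the trimethylsilyl member's to -35.9 kcal/mol; the difference comes to 3.1 kcal/mol, and the lower value belongs to the trimethylsilyl member. The trimethylsilyl member's reaction energy less the 4-methylphenyl member's equals the energy of an exchange on paper, in which the trimethylsilyl member's reaction runs forwards and the 4-methylphenyl member's backwards. As the medium changes, the 4-methylphenyl member's reaction energy shifts by +1.8 kcal/mol, the trimethylsilyl member's by +1.7 kcal/mol: the difference goes from -3.0 kcal/mol to -3.1 kcal/mol, a change of 0.1 kcal/mol. For 824 pairs from 468 reactions of the class, a pair's difference changes by a median of 0.5 kcal/mol, against 1.7 kcal/mol for a reaction energy alone, both as sizes; in eight pairs out of ten the change is 1.1 kcal/mol or less; of 551 pairs with a lower member in the gas phase, that member is still the lower in the conductor-like model of acetonitrile in 502, the other one in 1, and the call is too close in 48; that count includes this pair. For a pair of the class that was not counted, carry the difference in the gas phase over unchanged; eight times out of ten the difference in the conductor-like model of acetonitrile lies within 1.1 kcal/mol of that; in 502 of the 551 ranked pairs the lower member stays the same; for a single reaction energy the median shift is 1.7 kcal/mol, two times the difference's 0.5 kcal/mol or more; whether the continuum model is right in itself, these counts do not say. Held against that rule, this pair's difference changes by 0.1 kcal/mol, within the rule's 1.1 kcal/mol; and the trimethylsilyl member keeps the lower reaction energy from the gas phase to the conductor-like model of acetonitrile.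

How often such an estimate holds was counted on some computed cases of the class; for further cases it may hold less often.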